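The bonds to be made and broken stand in `[CH:2]#[N+:3][CH2-:7].CC[C:6]#[C:4]C(=O)OC>>CC[C:6]1=[C:4](C(=O)OC)[CH2:7][N:3]=[CH:2]1`: C2-C6 and C7-C4 form, no bond breaks outright, and C6-C4 drops to a double bond. The step drawn here, read from left to right, is a 1,3-dipolar cycloaddition of a nitrile ylide to an alkyne.

The nitrile ylide is `[CH:2]#[N+:3][CH2-:7]`, a chain of three heavy atoms. Its C2 carries one hydrogen and is joined to N3 by a triple bond. N3 bears the formal positive charge. C7 is a methylene end with two hydrogens, bears the formal negative charge and is joined to N3 by a single bond. The two formal charges cancel, and the ylide is neutral overall. The alkyne is `CC[C:6]#[C:4]C(=O)OC`, an open chain whose triple bond joins C6 and C4. C6 carries an ethyl group, and C4 carries the methyl ester group. Neither alkyne carbon bears a hydrogen. Each end of the ylide meets one alkyne carbon: C2 is paired with the ethyl-bearing C6, and C7 with the ester-bearing C4. The product `CC[C:6]1=[C:4](C(=O)OC)[CH2:7][N:3]=[CH:2]1` holds a new five-membered ring made up of C2, N3, C7, C4 and C6, with nitrogen as its one heteroatom. C6 still bears the ethyl group and C4 the ester group, and these two carbons share a ring double bond. C7 is now a neutral methylene carbon linking N3 and C4. N3 carries no formal charge and has a double bond to C2, which retains its one hydrogen.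

On geometries from B3LYP-D3(BJ)/def2-SVP throughout: electronic energies in the gas phase, with barriers from the separated molecules. Between M06-2X/def2-TZVP and ωB97M-V/def2-TZVP this step's barrier moves by -0.2 kcal/mol: from 5.0 kcal/mol to 4.8 kcal/mol. That move has a median of -0.3 kcal/mol in its class (31 steps computed alike) and runs from -0.8 kcal/mol to +0.3 kcal/mol in eight of ten: this step lies inside that span. Between M06-2X/def2-TZVP and ωB97M-V/def2-TZVP the class's median move is small, -0.3 kcal/mol: on a next step of this class computed alike it is the allowance that counts: 0.6 kcal/mol around the barrier at M06-2X/def2-TZVP with the median added, as in eight of ten or more of these steps. This step's own sum, 4.7 kcal/mol, misses its barrier at ωB97M-V/def2-TZVP by 0.1 kcal/mol: within the allowance; without the median added the miss is 0.2 kcal/mol; this step is itself among the 31 steps counted.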